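A: Start at the reactant end of the path, with the open chain `CCC/[N:8]=[CH:9]/[N-:7][N+:2]#[C:3]C`.

B: Walk me along that chain.

A: A propyl group sits on N8, and N8 is doubly bonded to C9. C9 carries a hydrogen and is joined by a single bond to N7, which bears the formal negative charge. N7 is bonded to N2, which bears the formal positive charge, and N2 is triple-bonded to C3. C3 carries a methyl group.

B: And at the product end?

A: There stands `CCC[n:8]1[c:3](C)[n:2][n:7][cH:9]1`, a five-membered ring of N8, C3, N2, N7 and C9, with the propyl group on N8 and the methyl group on C3. The formal charges are gone.

A: As drawn, from left to right, this step is a ring closure of an N-imidoyl nitrile imine to a 4H-1,2,4-triazole.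

B: Which bonds change?

A: One new bond is drawn, C3-N8, and it closes the ring. The charges are IAO charges and the bond orders are of Wiberg's kind, in the IAO basis. In the drawn ring, N7-C9 gains double-bond character and C9-N8 drops to a single bond. C3-N2, triple in the chain, is double in the ring.

B: Then let us follow the path.

A: What follows is electronic energy at B3LYP-D3(BJ)/def2-SVP in the gas phase, with each barrier counted from the minimum at the reactant end of the path, wherever nothing else is named.

B: Where do C3 and N8 stand near the start of the stretch in which the bonds change?

A: 1% into the stretch of the path in which the bonds change, the electronic energy at B3LYP-D3(BJ)/def2-SVP in the gas phase stands at 5.6 kcal/mol above the minimum at the reactant end of the path; C3-N8 is 2.61 Å long (bond order 0.12).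

B: Where does the transition state lie?

A: The transition state comes at 16% of the stretch of the path in which the bonds change.

B: How high is it?

A: The climb comes out as a 6.1 kcal/mol barrier in electronic energy above the minimum at the reactant end of the path at B3LYP-D3(BJ)/def2-SVP in the gas phase. Beside it stands a 4.6 kcal/mol barrier in electronic energy above the minimum at the reactant end of the path at ωB97M-V/def2-TZVP//B3LYP-D3(BJ)/def2-SVP in the gas phase.

B: How far has the bond change come at that transition state?

A: Judged by how far the bond change has come at the transition state, 12% (under 40% early, over 60% late), the transition state is early; the per cent of the stretch says where it lies on the way, which is another measure.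

B: And at what point of the stretch has C3-N8 gone through half of its change?

A: C3-N8 reaches half of its change at 56% of the stretch of the path in which the bonds change. Along the path the bonds change in one stage.

B: What are the length and order of C3-N8 at the far end of the stretch?

A: 99% into the stretch of the path in which the bonds change, the electronic energy at B3LYP-D3(BJ)/def2-SVP in the gas phase stands at 35.9 kcal/mol below the minimum at the reactant end of the path; C3-N8 is 1.48 Å long (bond order 1.13). At 99% of that stretch the path is not yet at its end: the energy there lies 18.6 kcal/mol above the minimum at the product end of the path. The step shows a -54.5 kcal/mol reaction energy in electronic energy between the minima at the two ends of the path at B3LYP-D3(BJ)/def2-SVP in the gas phase. On the same geometries the more reliable ωB97M-V/def2-TZVP gives this step a reaction energy of -61.7 kcal/mol.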